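`C[C:8](=[O:1])[O:6][CH:2]=O.N=[CH2:7]`

The formyl carbon C2 carries a hydrogen and a carbonyl oxygen and is tied through O6 to the acetyl carbon C8, which bears a methyl group and the carbonyl oxygen O1. C7, the imine carbon of the small partner, carries H7 and a second hydrogen and is doubly bonded to nitrogen. As drawn, the reaction is `C[C:8](=[O:1])[O:6][CH:2]=O.N=[CH2:7]>>C[C:8]([OH:1])=[O:6].[H]/N=[CH:7]\[CH:2]=O`. Comparing the two sides, C2-C7 forms and O1-H7 forms, while H7-C7 breaks and O6-C2 breaks. C8-O1 drops to a single bond and C8-O6 rises to a double bond. The reacting atoms C7, H7, O1, C8, O6 and C2 form a ring of six atoms at the transition state.

From these structures the forecaster reasoned that C2 and C7 were both electrophilic and, mistakenly, that neither partner offered a good nucleophilic site; the imine nitrogen, with its lone pair, is one. The forecaster argued that H7 was not acidic and that its transfer to O1 had no driving force of its own. The barrier should therefore lie above those of ordinary acylations. The forecaster pictured the C2-C7 contact developing first from the imine pi system. Only once that bond had substantially formed would C7 release H7 to O1 and O6-C2 break completely. The hydrogen transfer would therefore lag, and the transition state should be late. The forecaster concluded that the path would run in two stages through one saddle point.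

Throughout, barriers are counted from the complex of the two partners; unless something else is named they are given in electronic energy, in the gas phase, at B3LYP-D3(BJ)/def2-SVP. In the numbers below, the bond orders are of Wiberg's kind, in the IAO basis and the charges are IAO charges. The calculation follows four bonds along the path: C2-C7, O1-H7, H7-C7 and O6-C2. 24% into the stretch of the path in which the bonds change, the electronic energy at B3LYP-D3(BJ)/def2-SVP in the gas phase stands at 34.7 kcal/mol above the complex of the two partners; C2-C7 is 2.26 Å long (bond order 0.10), O1-H7 is 1.64 Å long (0.08), H7-C7 is 1.09 Å long (0.81), O6-C2 is 1.52 Å long (0.81).

Where does the transition state lie? The transition state lies at 54% of the stretch of the path in which the bonds change. The blind forecast that the transition state would be late does not hold: judged by how far the bond changes have come, the transition state is central. The calculation gives a 56.4 kcal/mol barrier in electronic energy above the complex of the two partners at B3LYP-D3(BJ)/def2-SVP in the gas phase for this climb. Beside it stands a 60.7 kcal/mol barrier in electronic energy above the complex of the two partners at ωB97M-V/def2-TZVP//B3LYP-D3(BJ)/def2-SVP in the gas phase. On the height of the barrier: the blind forecast of 56.0 kcal/mol for the barrier in electronic energy above the complex of the two partners at B3LYP-D3(BJ)/def2-SVP in the gas phase was 0.4 kcal/mol too low, which counts as a hit.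

Do the bonds change together or one after the other? The blind forecast that C2-C7 would change before H7-C7 along the path does not hold: along the path H7-C7 and C2-C7 change together. H7-C7 reaches half of its change at 53% of the stretch of the path in which the bonds change, and C2-C7 reaches half of its change at 57% of that stretch. At the transition state, H7-C7 and O1-H7 are about equally far along. Around C2, O6-C2 and C2-C7 are about equally far along at the transition state. As for the form of the path, the blind forecast that the path would run in two stages does not hold: the path has a single stage.

Then comes O1-H7, read with the other three bonds once more. 100% into the stretch of the path in which the bonds change, the electronic energy at B3LYP-D3(BJ)/def2-SVP in the gas phase stands at 21.2 kcal/mol above the complex of the two partners; C2-C7 is 1.55 Å long (bond order 0.93), O1-H7 is 0.97 Å long (0.78), H7-C7 is 1.86 Å long (0.06), O6-C2 is 2.10 Å long (0.15). At 100% of that stretch the path is not yet at its end: the energy there lies 27.7 kcal/mol above the minimum at the product end of the path. The computed step has a reaction energy of -6.5 kcal/mol in electronic energy between the minima at the two ends of the path at B3LYP-D3(BJ)/def2-SVP in the gas phase.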